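Bonds to make and break in `[BH3-:5][NH3+:6].C[C:8](C(F)F)=[O:1]>>[BH2:5][NH2:6].C[C@@H:8](C(F)F)[OH:1]`: H6-O1 and H5-C8 form, H6-N6 and B5-H5 break. That makes two new bonds and two lost ones, all four of them to hydrogen.

Left side, as drawn: ammonia borane, with a formal minus on B5 and a formal plus on N6, and a ketone whose carbonyl carbon C8 carries a methyl group and a difluoromethyl group. B5 has three hydrogens and N6 has three, but only one from each moves.

Note to self: keep the two named hydrogens apart. H5 starts on boron and ends on carbon. H6 starts on nitrogen and ends on oxygen. So boron and nitrogen each give away one hydrogen, and each end of the carbonyl picks one up. Nothing here crosses over: H5 goes to C8 and H6 goes to O1.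

Right side, as drawn: B5 keeps its other two hydrogens, N6 keeps its other two, and the formal charges are gone from both atoms. The boron-nitrogen product is aminoborane, and B5-N6 is drawn as a single line on both sides of the arrow.

The ketone becomes an alcohol. C8-O1 drops to a single bond, and O1 ends up with C8 and the former H6 as its two neighbours. C8 starts with three neighbours and ends with four: O1, the former H5, the methyl carbon and the difluoromethyl carbon. Those four are all different, so C8 is a stereocentre in the product, and the drawing gives it one configuration. The two fluorines stay on their own carbon, and the bond from that carbon to C8 is untouched.

Energies are electronic, at B3LYP-D3(BJ)/def2-SVP; the barrier is counted from the complex of the two partners; each number in a solvent rests on single points at the gas-phase geometries and is set against the gas phase; 0.5 kcal/mol or less counts as about the same.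

The calculation finds a barrier of 6.9 kcal/mol in the gas phase for this step.

With the conductor-like model, acetonitrile raises the barrier by 3.8 kcal/mol; toluene raises it by 2.0 kcal/mol.

With SMD, acetonitrile raises the barrier by 5.4 kcal/mol; toluene raises it by 2.4 kcal/mol.

For acetonitrile SMD leaves the barrier 1.6 kcal/mol above the conductor-like model's, the larger of the two gaps between the models.

By charge is meant the IAO charge.

The named atoms are B5 and N6 of ammonia borane with H5 on boron and H6 on nitrogen, plus C8 and O1 of the carbonyl; at them H6-O1 and H5-C8 form, H6-N6 and B5-H5 break, and C8-O1 drops to a single bond.

At the transition state the named atoms bear 0.13 e less charge, signs aside, than at the reactant end of the path.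

Of every 100 steps computed alike whose named atoms bear over 0.10 e less charge, signs aside, at the transition state, acetonitrile in the conductor-like model lowers the barrier in 31, leaves it about the same in 36 and raises it in 33: this step is one of the 33 with the higher barrier; in SMD acetonitrile raises this step's barrier.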